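The question is which bonds change in the step `CC(C)=[CH:8][NH:9]C.O=[C:5]=[O:3]>>CC(C)=[CH:8][O:3][C:5](=O)[NH:9]C`, and what its barrier comes to in two kinds of calculation. Two bonds have to be made: C5-N9 forms and C8-O3 forms. One has to be broken: N9-C8 breaks. In the same step C5-O3 drops to a single bond. A class means here the same pattern of bonds that form, break or change their order, between the same elements; its members are steps of two public data sets, computed anew.

The molecule `C[NH:9][CH:8]=C(C)C` is an enamine. N9 carries one hydrogen and one methyl group, and its third bond goes to C8. C8 carries one hydrogen and is joined by a double bond to a carbon that bears two methyl groups. The molecule `O=[C:5]=[O:3]` is carbon dioxide. C5 is its central carbon, with a double bond to O3 and a double bond to a second oxygen, and O3 has C5 as its sole neighbour. Both reactants are neutral, and neither contains a ring.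

The four labelled atoms lie in two pairs as drawn: N9 with C8 in the enamine, C5 with O3 in carbon dioxide. The step exchanges partners between these pairs, while C5 and O3 stay bonded to each other. At the saddle point C5, O3, C8 and N9 form a ring of four atoms.

The product `C[NH:9][C:5](=O)[O:3][CH:8]=C(C)C` is a carbamate, and its new bonds join N9 to C5 and C8 to O3. N9 now bears C5 beside its hydrogen and methyl group, C5 bears N9, O3 and the doubly bonded second oxygen, and C8 bears O3 where it bore N9.

Barriers from the separated molecules, in electronic energy, in the gas phase, on geometries optimised at B3LYP-D3(BJ)/def2-SVP. 65.7 kcal/mol at M06-2X/def2-TZVP, 64.1 kcal/mol at ωB97M-V/def2-TZVP: this step's barrier moves by -1.6 kcal/mol between the two. That move has a median of -1.0 kcal/mol in its class (121 steps computed alike) and runs from -2.4 kcal/mol to -0.1 kcal/mol in eight of ten: this step lies inside that span. For a next step of this class computed alike: add the class's median to the barrier at M06-2X/def2-TZVP and allow for 1.4 kcal/mol: in eight of ten or more of these steps the sum lay that near the barrier at ωB97M-V/def2-TZVP. This step's own sum, 64.7 kcal/mol, misses its barrier at ωB97M-V/def2-TZVP by 0.6 kcal/mol: within the allowance; without the median added the miss is 1.6 kcal/mol; this step is one of the 121 steps counted.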